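The question: in the step `C/[CH:6]=[C:1](\O)[C:2](=O)[C:7]#N>>C[C@@H:6]1[C:2](=O)[C@@:1]1(O)[C:7]#N`, which bonds change between which atoms, and how does the barrier of this step stand among its like?

What is called its class here: steps of two public data sets, computed anew, whose bonds form, break and change in order between the same elements and in the same pattern as this one's.

Two bonds have to be made, C1-C7 and C2-C6, and one has to be broken, C2-C7, while C1-C6 drops to a single bond. The step takes one molecule to one molecule of the same formula, and neither side carries a formal charge. The reactant `C/[CH:6]=[C:1](\O)[C:2](=O)[C:7]#N` is an open chain with no ring, an enol whose carbon-carbon double bond joins C6 to C1. C6 bears a methyl group and one hydrogen. C1 bears a hydroxyl group and is singly bonded to C2. C2 is a carbonyl carbon, and its third neighbour is C7, the carbon of a cyano group, which keeps its triple bond to nitrogen through the step. All four reacting atoms are carbons: C1 and C6 are the two ends of the double bond, and C2 and C7 are the two ends of the single bond that is lost. At the saddle point these four atoms, C1, C2, C6 and C7, form a ring of four atoms. The cyano group leaves C2 and ends on C1, and C6 becomes the new neighbour of C2. The product `C[C@@H:6]1[C:2](=O)[C@@:1]1(O)[C:7]#N` is a cyclopropanone, whose new ring of three atoms is made of C1, C2 and C6. In it C2 is still the carbonyl carbon, C1 bears the hydroxyl group and the cyano group, and C6 keeps its methyl group and its hydrogen.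

On geometries from B3LYP-D3(BJ)/def2-SVP throughout: electronic energies in the gas phase, with barriers from the minimum at the reactant end of the path. Between M06-2X/def2-TZVP and ωB97M-V/def2-TZVP this step's barrier moves by +0.2 kcal/mol: from 93.9 kcal/mol to 94.1 kcal/mol. Over 256 steps of the class, computed alike, that change has a median of +0.8 kcal/mol; its middle eight tenths run from -0.4 kcal/mol to +2.1 kcal/mol: this step lies inside that span. A next step of this class computed alike: its barrier at M06-2X/def2-TZVP plus the class's median, give or take 1.3 kcal/mol, is what to expect at ωB97M-V/def2-TZVP: it held in eight of ten or more of these steps. This step's own sum, 94.7 kcal/mol, misses its barrier at ωB97M-V/def2-TZVP by 0.6 kcal/mol: within the allowance; taken as it is, the barrier at M06-2X/def2-TZVP misses that at ωB97M-V/def2-TZVP by 0.2 kcal/mol; this step is itself among the 256 steps counted.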